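In `C[C:6]#[N+:1][N-:4]c1ccccc1`, a methyl group sits on C6 and a phenyl ring sits on N4, with N1 between the two. In `[CH:3]#[C:2]Cl`, a chlorine atom sits on C2 and a hydrogen atom on C3. The two molecules react as drawn: `C[C:6]#[N+:1][N-:4]c1ccccc1.Cl[C:2]#[CH:3]>>C[c:6]1[n:1][n:4](-c2ccccc2)[c:2](Cl)[cH:3]1`. Two bonds form, C6-C3 and N4-C2, and the product is a five-membered ring with the methyl group on C6, the phenyl ring on N4 and the chlorine atom on C2. The step drawn here, read from left to right, is a 1,3-dipolar cycloaddition of a nitrile imine to an alkyne.

The saddle point of this step and the minima on both sides were optimised at B3LYP-D3(BJ)/def2-SVP, and every other level here is a single point on those geometries. What does each of the other levels do to the barrier? How high is the barrier at each level, and what reaction energy belongs to each? Unless the sentence names something else, read every energy as electronic energy at B3LYP-D3(BJ)/def2-SVP in the gas phase and every barrier as measured from the separated molecules.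

The shifts come first, for five single-point levels. The series opens with two levels that share a functional and differ in basis set. Set against B3LYP-D3(BJ)/def2-SVP, B3LYP/6-31G(d)//B3LYP-D3(BJ)/def2-SVP raises the barrier, counted from the separated molecules, by 5.6 kcal/mol (this shift includes the effect of dropping the dispersion correction); both barriers are in electronic energy in the gas phase. For the other member of this pair, set against B3LYP-D3(BJ)/def2-SVP, B3LYP/def2-SVP//B3LYP-D3(BJ)/def2-SVP raises the barrier, counted from the separated molecules, by 6.7 kcal/mol; both barriers are in electronic energy in the gas phase. The next level keeps the opening basis set and takes another functional. Set against B3LYP-D3(BJ)/def2-SVP, M06-2X/6-31G(d)//B3LYP-D3(BJ)/def2-SVP raises the barrier, counted from the separated molecules, by 2.7 kcal/mol; both barriers are in electronic energy in the gas phase. The last two levels share a further functional and again differ in basis set. Set against B3LYP-D3(BJ)/def2-SVP, ωB97X-D/def2-SVP//B3LYP-D3(BJ)/def2-SVP raises the barrier, counted from the separated molecules, by 3.4 kcal/mol; both barriers are in electronic energy in the gas phase. For the other member of this pair, set against B3LYP-D3(BJ)/def2-SVP, ωB97X-D/def2-TZVP//B3LYP-D3(BJ)/def2-SVP raises the barrier, counted from the separated molecules, by 5.5 kcal/mol; both barriers are in electronic energy in the gas phase.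

What height does the barrier have at each level, with the geometry's own level at the head of the series? The barrier in electronic energy above the separated molecules in the gas phase, always with the saddle point and the minima on both sides as optimised at B3LYP-D3(BJ)/def2-SVP, comes to 3.8 kcal/mol at B3LYP-D3(BJ)/def2-SVP, 9.4 kcal/mol at B3LYP/6-31G(d), 10.5 kcal/mol at B3LYP/def2-SVP, 6.5 kcal/mol at M06-2X/6-31G(d), 7.2 kcal/mol at ωB97X-D/def2-SVP and 9.3 kcal/mol at ωB97X-D/def2-TZVP.

Now the reaction energies, in the same order of levels. In the calculation, ring closure comes with a reaction energy of -110.1 kcal/mol at B3LYP-D3(BJ)/def2-SVP in the gas phase, in electronic energy, between the separate, relaxed molecules of the two sides. The next two entries are a reaction energy of -105.1 kcal/mol at B3LYP/6-31G(d)//B3LYP-D3(BJ)/def2-SVP in the gas phase, in electronic energy, between the separate, relaxed molecules of the two sides and a reaction energy of -102.8 kcal/mol at B3LYP/def2-SVP//B3LYP-D3(BJ)/def2-SVP in the gas phase, in electronic energy, between the separate, relaxed molecules of the two sides. Then comes a reaction energy of -115.7 kcal/mol at M06-2X/6-31G(d)//B3LYP-D3(BJ)/def2-SVP in the gas phase, in electronic energy, between the separate, relaxed molecules of the two sides. The series closes with a reaction energy of -118.1 kcal/mol at ωB97X-D/def2-SVP//B3LYP-D3(BJ)/def2-SVP in the gas phase, in electronic energy, between the separate, relaxed molecules of the two sides and a reaction energy of -110.7 kcal/mol at ωB97X-D/def2-TZVP//B3LYP-D3(BJ)/def2-SVP in the gas phase, in electronic energy, between the separate, relaxed molecules of the two sides.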